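Tutor, when one saddle point carries two barriers, how far apart are they for this step, and what margin do I keep on a further step of its class?

Start with the groups on the reacting atoms, in the reaction as drawn: `CC(=O)[C:5]#[N+:6][O-:9].N#CC[N:7]=[CH2:3]>>CC(=O)[C:5]1=[N:6][O:9][CH2:3][N:7]1CC#N`. As drawn, from left to right, this step is a 1,3-dipolar cycloaddition of a nitrile oxide to an imine.

The nitrile oxide is the left-hand molecule. Its reacting chain runs C5, N6, O9. C5 bears an acetyl group, with the ketone carbonyl carbon attached straight to it. C5-N6 is drawn as a triple bond, N6 carries a formal positive charge and O9 a formal negative charge. The imine is the right-hand molecule, and its double bond joins N7 to C3. C3 is a methylene end with two hydrogens. N7 bears a cyanomethyl group, whose methylene carbon stands between N7 and the cyano group.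

Each end of the chain meets one end of the double bond. The new bond C5-N7 forms, and the new bond O9-C3 forms. N7-C3 drops to a single bond. The product is a five-membered ring in which C5 bears the acetyl group and is double-bonded to N6, N7 bears the cyanomethyl group, and C3 is a methylene between O9 and N7. N6 and O9 bear no formal charge there.

Measured from the separated molecules, the two barriers share one level, B3LYP-D3(BJ)/def2-SVP, which also gave geometries and harmonic frequencies; each gas counts as ideal, 1 atm, 298.15 K; in this class two molecules meet at the saddle point. A free energy of activation holds more than the electronic barrier: the changes in zero-point energy and thermal enthalpy, and the entropy change times minus the temperature. This step's barrier goes from 3.1 kcal/mol in electronic energy to 16.3 kcal/mol in free energy: by +13.2 kcal/mol. +12.8 kcal/mol is the entropy term by itself: where two molecules moved and turned freely, one unit does so at the saddle point, and the rest has become vibration. +13.2 kcal/mol is the median correction over 72 of the class's steps, and +11.8 kcal/mol to +14.5 kcal/mol holds four in five of them; the step told here lies inside that range. An estimate for a further step of the class: its electronic barrier and 13.2 kcal/mol on top, give or take 1.4 kcal/mol; at least four counted steps in five bear that out. On this step the rule predicts 16.3 kcal/mol, the calculation finds 16.3 kcal/mol, 0.0 kcal/mol away, inside the margin.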